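Trust nothing yet and read the drawing: `CCC[C:7]#[N+:1][CH-:8]/[CH:5]=[CH:4]/C>>CCC[C:7]1=[N:1][CH:8]=[CH:5][C@H:4]1C`. A propyl group sits on C7, and C7 is triply bonded to N1, which carries the formal positive charge. On the other side of N1 stands C8, a carbon with one hydrogen and the formal negative charge. C8 is joined to C5, and C5 is double-bonded to C4, which bears a methyl group and one hydrogen. C7 and C4 are the two ends of an open chain: C7, N1, C8, C5, C4. The product as drawn has a five-membered ring and no formal charges. The new bond C7-C4 closes that ring. In the drawing C8-C5 rises to a double bond, C5-C4 drops to a single bond, and C7-N1 drops from a triple to a double bond. The propyl group stays on C7 and the methyl group stays on C4. In the product C4 has four different neighbours, the hydrogen, the methyl group, C5 and C7, and the drawing gives it a defined configuration. The step drawn here, read from left to right, is a 1,5-electrocyclisation of a C-vinyl nitrile ylide.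

Lines in a drawing carry neither distances nor energies. For what comes next, the level is B3LYP-D3(BJ)/def2-SVP in the gas phase, the energies are given in electronic energy and a barrier is counted from the minimum at the reactant end of the path, unless something else is named. Throughout, bond orders are Wiberg bond orders in the IAO basis.

Where on the way does the transition state lie? The transition state lies at 33% of the stretch of the path in which the bonds change. What do C7 and C4 show at that point, and what does it cost in energy? At 33% of the stretch of the path in which the bonds change, the electronic energy at B3LYP-D3(BJ)/def2-SVP in the gas phase is 12.4 kcal/mol above the minimum at the reactant end of the path, with C7-C4 at 2.44 Å (bond order 0.31). How high is the barrier, then? The calculation gives a barrier of 12.4 kcal/mol at B3LYP-D3(BJ)/def2-SVP in the gas phase, in electronic energy, above the minimum at the reactant end of the path. Beside it stands a barrier of 9.5 kcal/mol at ωB97M-V/def2-TZVP//B3LYP-D3(BJ)/def2-SVP in the gas phase, in electronic energy, above the minimum at the reactant end of the path.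

By how much of the bond change has the structure moved at that saddle point? Judged by how far the bond change has come at the transition state, 24% (under 40% early, over 60% late), the transition state is early; the per cent of the stretch says where it lies on the way, which is another measure. And C7-C4 alone: at which point of the stretch is it midway through its change? C7-C4 reaches half of its change at 52% of the stretch of the path in which the bonds change. Along the path the bonds change in one stage.

How short is C7-C4 toward the far end of the stretch, and what is the energy there? At 96% of the stretch of the path in which the bonds change, the electronic energy at B3LYP-D3(BJ)/def2-SVP in the gas phase is 16.7 kcal/mol below the minimum at the reactant end of the path, with C7-C4 at 1.67 Å (bond order 0.93). At 96% of that stretch the path is not yet at its end: the energy there lies 21.4 kcal/mol above the minimum at the product end of the path. The whole step carries a -38.1 kcal/mol reaction energy at B3LYP-D3(BJ)/def2-SVP in the gas phase, in electronic energy, between the minima at the two ends of the path. With the geometries unchanged, a better level, ωB97M-V/def2-TZVP, gives this step a reaction energy of -47.6 kcal/mol.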